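`FC(F)(F)[C:4](=[S:6])[O:3][c:8]1ccccc1`

Study notes, thiono step. Bonds to keep straight: C8-S6 forms and C8-O3 breaks. The phenyl ring is attached through C8, to O3 in the reactant and to S6 in the product. C4 keeps its trifluoromethyl group on both sides, yet its two bonds to the heteroatoms change as well: O3-C4 rises to a double bond and C4-S6 drops to a single bond. The step as drawn: `FC(F)(F)[C:4](=[S:6])[O:3][c:8]1ccccc1>>FC(F)(F)[C:4]([S:6][c:8]1ccccc1)=[O:3]`. As drawn, from left to right, this step is a 1,3 shift of an aryl group from oxygen to sulfur in O-aryl thiono compounds.

The saddle point and the minima on both sides were optimised at B3LYP-D3(BJ)/def2-SVP. Every other level below is a single point on those geometries. What is open for me: how high is the saddle point above the reactant, how much energy separates reactant from product, and how far do those two numbers differ from level to level?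

For these notes, energies are given in electronic energy at B3LYP-D3(BJ)/def2-SVP in the gas phase and a barrier is counted from the reactant at its lowest located minimum, unless something else is named. I begin at the geometry's own level, where the calculation gives a 44.0 kcal/mol barrier above the reactant at its lowest located minimum, in electronic energy at B3LYP-D3(BJ)/def2-SVP in the gas phase. The two ends of the step are separated by a reaction energy of -10.1 kcal/mol between the reactant and the product, each at its lowest located minimum, in electronic energy at B3LYP-D3(BJ)/def2-SVP in the gas phase.

Next, keep the basis set and swap the functional. On the same geometries, the calculation arrives at a 45.5 kcal/mol barrier above the reactant at its lowest located minimum, in electronic energy at PBE0-D3(BJ)/def2-SVP//B3LYP-D3(BJ)/def2-SVP in the gas phase. For the ends of the step, the computed value is a reaction energy of -10.3 kcal/mol between the reactant and the product, each at its lowest located minimum, in electronic energy at PBE0-D3(BJ)/def2-SVP//B3LYP-D3(BJ)/def2-SVP in the gas phase. In electronic energy in the gas phase, the change from B3LYP-D3(BJ)/def2-SVP to PBE0-D3(BJ)/def2-SVP//B3LYP-D3(BJ)/def2-SVP raises the barrier, counted from the reactant at its lowest located minimum, by 1.5 kcal/mol.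

The remaining two levels share one functional and differ in basis set, so I take them one basis set at a time. With the Pople-style basis set, the calculation on those same geometries has a 46.3 kcal/mol barrier above the reactant at its lowest located minimum, in electronic energy at ωB97X-D/6-311+G(d,p)//B3LYP-D3(BJ)/def2-SVP in the gas phase. The ends of the step come with a reaction energy of -11.5 kcal/mol between the reactant and the product, each at its lowest located minimum, in electronic energy at ωB97X-D/6-311+G(d,p)//B3LYP-D3(BJ)/def2-SVP in the gas phase. In electronic energy in the gas phase, the change from B3LYP-D3(BJ)/def2-SVP to ωB97X-D/6-311+G(d,p)//B3LYP-D3(BJ)/def2-SVP raises the barrier, counted from the reactant at its lowest located minimum, by 2.3 kcal/mol.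

Last entry in my notes, the other basis set: here the saddle point stands at a 46.6 kcal/mol barrier above the reactant at its lowest located minimum, in electronic energy at ωB97X-D/def2-TZVP//B3LYP-D3(BJ)/def2-SVP in the gas phase. For reactant and product, the same geometries yield a reaction energy of -12.2 kcal/mol between the reactant and the product, each at its lowest located minimum, in electronic energy at ωB97X-D/def2-TZVP//B3LYP-D3(BJ)/def2-SVP in the gas phase. In electronic energy in the gas phase, the change from B3LYP-D3(BJ)/def2-SVP to ωB97X-D/def2-TZVP//B3LYP-D3(BJ)/def2-SVP raises the barrier, counted from the reactant at its lowest located minimum, by 2.6 kcal/mol.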